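Take the step as drawn: `N#Cc1ccc(/[CH:7]=[CH:8]/[CH2:9][N:1]=[N+:5]=[N-:6])cc1>>N#Cc1ccc([C@H:7]([CH:8]=[CH2:9])[N:6]=[N+:5]=[N-:1])cc1`. What sits on the reacting atoms? C7 carries one hydrogen and a benzene ring with a cyano group at the para position. C8 is an alkene carbon with one hydrogen, joined to C7 by a double bond. C9 is a methylene carbon, and it holds the azide group through N1. That azide chain runs N1, N5, N6, with a formal plus charge on N5 and a formal minus charge on N6. The step drawn here, read from left to right, is a [3,3]-sigmatropic shift of an allylic azide (Winstein rearrangement). Which bonds change? At one end of the system, the terminal nitrogen N6 bonds to C7: N6-C7 forms. At the other end, N1-C9 breaks. Between them, C8-C7 drops to a single bond and C9-C8 rises to a double bond. What is new in the product, `[CH2:9]=[CH:8][C@H:7]([N:6]=[N+:5]=[N-:1])c1ccc(C#N)cc1`? C7 is now a stereocentre that bears the azide through N6 and a vinyl group ending in C9, and the formal minus charge stands on N1, the new terminal atom of the chain.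

B3LYP-D3(BJ)/def2-SVP, gas phase, for energies, geometries and harmonic frequencies alike; in this class one molecule passes through the saddle point, and both barriers count from the reactant at its lowest located minimum. Vibrations keep half a quantum each even at absolute zero: the zero-point energy; its change on the way to the saddle point goes into the barrier. This step's barrier: 25.9 kcal/mol in electronic energy, 24.5 kcal/mol with zero-point energy; the correction is -1.4 kcal/mol. 71 steps of the class are counted: their median correction is -1.4 kcal/mol, and four of five run from -1.6 kcal/mol to -1.1 kcal/mol; this step's correction lies inside that range. Taking 1.4 kcal/mol off the electronic barrier of each of these steps gave the one with zero-point energy to within 0.3 kcal/mol in at least four cases in five: the margin to keep. On this step the rule predicts 24.5 kcal/mol, the calculation finds 24.5 kcal/mol, 0.0 kcal/mol away, inside the margin.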